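`C#C[C@@H:7]1[O:6][CH2:8]1`

A: Start with what both reactions share. Each reactant is an epoxide, a three-membered ring of C7, O6 and C8, and C7 carries H7. In both, C7-H7 breaks, C8-H7 forms and C7-C8 breaks, which opens the ring and leaves C8 as a methyl group on O6. The ethynyl case is `C#C[C@@H:7]1[O:6][CH2:8]1>>C#C[C-:7]=[O+:6][CH3:8]`, the methyl case `C[C@@H:7]1[O:6][CH2:8]1>>C[C-:7]=[O+:6][CH3:8]`.

B: And the one change?

A: The group on C7. It is ethynyl in `C#C[C@H:7]1[CH2:8][O:6]1` and methyl in `C[C@H:7]1[CH2:8][O:6]1`. C7 is an atom that gives up two bonds in this step, and the varied group sits directly on it.

B: Then the open questions. How high is each barrier? How far has each of the three bonds come at the saddle point? What charge sits on C7, H7 and C8 there? Where does each step end?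

A: The convention comes ahead of any energy: unless something else is named, an energy here is an electronic energy at ωB97M-V/def2-TZVP on geometries from B3LYP-D3(BJ)/def2-SVP in the gas phase, and a barrier is counted from the minimum at the reactant end of the path. For the two barriers, the calculation finds that going from the methyl member to the ethynyl member lowers the barrier in electronic energy above the minimum at the reactant end of the path at ωB97M-V/def2-TZVP//B3LYP-D3(BJ)/def2-SVP in the gas phase by 1.6 kcal/mol, from 76.6 kcal/mol to 75.0 kcal/mol.

B: Now the saddle points. Three of the named atoms make a ring there, with one changing bond outside it. The group stands on C7. I ask about C7-H7 and C7-C8, then C8-H7.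

A: A word on definitions: charges are IAO charges and bond orders are Wiberg bond orders in the IAO basis, at B3LYP-D3(BJ)/def2-SVP. Bond by bond and atom by atom, the two members are about the same in the share of its change in bond order that C8-H7 has made, the share of its change in bond order that C7-H7 has made, the share of its change in bond order that C7-C8 has made, the charge on C7, the charge on H7 and the charge on C8, all at the transition state.

B: Where along the path does each saddle point lie?

A: In the computed paths, the transition state is central in both members.

B: What about the end points, `C#C[C-]=[O+]C` and `C[C-]=[O+]C`?

A: There the members part: the reaction energy in electronic energy between the minima at the two ends of the path at ωB97M-V/def2-TZVP//B3LYP-D3(BJ)/def2-SVP in the gas phase for the ethynyl member, 37.8 kcal/mol, is lower than that for the methyl member, 44.6 kcal/mol.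

B: And the barriers on the level of the geometries themselves?

A: The methyl member has a barrier of 78.5 kcal/mol in electronic energy above the minimum at the reactant end of the path at B3LYP-D3(BJ)/def2-SVP in the gas phase for the methyl member.

B: And the other?

A: The ethynyl member has a barrier of 75.1 kcal/mol in electronic energy above the minimum at the reactant end of the path at B3LYP-D3(BJ)/def2-SVP in the gas phase for the ethynyl member.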